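Start with what sits on the reacting atoms in `[F:4][C:3][F:1].COc1ccccc1C(C)(C)[C:6]#[CH:7]>>COc1ccccc1C(C)(C)[C:6]1=[CH:7][C@:3]1([F:4])[F:1]`. On the left you have two molecules. The carbene `[F:4][C:3][F:1]` is a single carbon, C3, that carries two fluorines, F4 and F1, and nothing else. The alkyne `[CH:7]#[C:6]C(C)(C)c1ccccc1OC` has a triple bond between C6 and C7. What sits on those two carbons? C7 is the terminal end and bears one hydrogen. C6 bears a carbon with no hydrogen on it: that neighbour holds two methyl groups and a benzene ring, and the ring has a methoxy group on the ring carbon next to the point of attachment. So the two alkyne carbons carry different groups, a hydrogen on one and a carbon substituent on the other. The step drawn here, read from left to right, is an addition of a singlet carbene to an alkyne (a cyclopropene forms).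

Which bonds have to change? Read them from the labels. C3 has two neighbours on the left and four on the right. Two bonds form, C3-C7 and C3-C6, and C3 is an end of both. C7-C6 is drawn as a triple bond on the left and as a double bond on the right. What about the fluorines? F4 and F1 are drawn on C3 on both sides. And the methoxy group, the two methyl groups and the benzene ring? Each has the same connections on both sides, and no bond breaks anywhere in the drawing. Every atom of the two molecules ends up in one product, `COc1ccccc1C(C)(C)[C:6]1=[CH:7][C:3]1([F:4])[F:1]`. What is new in it is a three-membered ring of C3, C6 and C7, in which C3 bears the two fluorines, C6 its carbon substituent and C7 its hydrogen.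

Electronic energies in the gas phase, barriers from the separated molecules; both levels on geometries from B3LYP-D3(BJ)/def2-SVP. This step's barrier reads 9.6 kcal/mol at B3LYP/def2-SVP and 4.0 kcal/mol at B3LYP-D3(BJ)/def2-SVP, a move by -5.6 kcal/mol. The 30 steps of its class computed alike show -4.9 kcal/mol in the median for that change, eight of ten between -5.3 kcal/mol and -4.3 kcal/mol: this step lies under the lower end of that span. In eight of ten or more of these steps the class's median, added to the barrier at B3LYP/def2-SVP, gave the barrier at B3LYP-D3(BJ)/def2-SVP to within 0.6 kcal/mol: on a next step of the class computed alike allow for that much. On this step itself 9.6 kcal/mol with the median added gives 4.7 kcal/mol, 0.7 kcal/mol from the 4.0 kcal/mol at B3LYP-D3(BJ)/def2-SVP: outside that allowance; with nothing added the two barriers lie 5.6 kcal/mol apart; this step is one of the 30 steps counted.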